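What could be known before any calculation, and what could not? The forecaster had the two drawn structures, `CC[C@@H:3]1[N:5]([CH3:7])[CH2:4]1` and `CC[C@@H:3]([N:5]=[CH2:4])[CH3:7]`, the list of bonds that change, and the name of the method. It had no length, no bond order and no energy.

The drawings themselves say a good deal. The reactant is a ring of three atoms, C3, C4 and N5. The nitrogen carries the methyl carbon C7, and C3 carries an ethyl group. In the product the ring is gone. C3-C7 forms, so the methyl group ends on carbon. N5-C7 breaks. C3-C4 breaks, and C4 is left as a methylene end joined to nitrogen by a double bond. The reacting atoms C3, C4, N5 and C7 make up a ring of four atoms at the saddle point. How the three events are spread over the path cannot be read off a drawing.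

What did the forecaster make of this? The forecaster reasoned that a saturated methyl group moving from nitrogen to carbon has no easy route. It pictured the methyl carbon passing through a bridged arrangement, which should hold partial bonds to both N5 and C3. The forecaster argued that the ethyl group and the opening of the ring would help somewhat, but that neither would reduce the intrinsic cost of the migration. A very costly climb was therefore expected. For the geometry, the forecaster expected a roughly symmetrical bridge, with the old bond to nitrogen stretched and the new bond to carbon expected to be the longer of the two. The forecaster thought that the migration is the hard part and should happen midway, so the saddle point was expected to be central on the path.

Now each question in turn. Where is the methyl carbon at the saddle point? Start with the bond it leaves: the optimised reactant has an N5-C7 distance of 1.45 Å at the reactant end of the path, and the saddle point has an N5-C7 distance of 1.91 Å at the transition state. For this departing bond, the forecast of 1.90 Å for N5-C7 was 0.01 Å too short, which counts as a hit.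

What about the bond it is making? The saddle point shows a C3-C7 distance of 1.85 Å, to be set beside a C3-C7 distance of 1.53 Å at the product end of the path. The blind forecast of 2.10 Å for C3-C7 at the transition state was 0.25 Å too long.

The third bond is the ring bond C3-C4. Its length needs two points as well: the calculation finds a C3-C4 distance of 1.49 Å at the reactant end of the path and then a C3-C4 distance of 1.50 Å at the transition state.

Lengths are one measure; how much bonding is left is another, and that needs a definition. Throughout, charges are IAO charges and bond orders are Wiberg bond orders in the IAO basis, at B3LYP-D3(BJ)/def2-SVP. By this measure the methyl carbon sits between an N5-C7 bond order of 0.43 at the transition state and a C3-C7 bond order of 0.55. The ring bond keeps a C3-C4 bond order of 0.90, and its neighbour in the ring has a C4-N5 bond order of 1.12. Expressed as progress, N5-C7 has covered 58% of the way to its product bond order, and C3-C7 has covered 54% of the way to its product bond order. For the ring bond, C3-C4 has covered 8% of the way to its product bond order. As to the sequence, along the path C3-C4 lags behind N5-C7, and along the path C3-C4 lags behind C3-C7. On the form of the whole path, the path runs in two stages through a single transition state, with no minimum between them.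

Where, then, does the saddle point stand between the two ends? One figure gathers the bonds: on average the three forming and breaking bonds stand at 40% of their change in bond order at the transition state. On its place along the path, the blind forecast that the transition state would be central holds: the transition state is central.

Does charge move with the methyl group? Nitrogen carries -0.27 e on N5 at the reactant end of the path and -0.41 e on N5 at the transition state. The migrating carbon carries -0.27 e on C7 at the reactant end of the path and -0.27 e on C7 at the transition state.

The energies remain, and they need a convention before they mean anything: the level is ωB97M-V/def2-TZVP//B3LYP-D3(BJ)/def2-SVP in the gas phase and the energies are given in electronic energy, unless something else is named; a barrier is counted from the minimum at the reactant end of the path. Between the ends, the computation yields a reaction energy in electronic energy between the minima at the two ends of the path at ωB97M-V/def2-TZVP//B3LYP-D3(BJ)/def2-SVP in the gas phase that comes to -14.6 kcal/mol. How high is the saddle point? The climb comes out as a barrier in electronic energy above the minimum at the reactant end of the path at ωB97M-V/def2-TZVP//B3LYP-D3(BJ)/def2-SVP in the gas phase that comes to 91.0 kcal/mol. Against this figure, the blind forecast of 70.0 kcal/mol for the barrier in electronic energy above the minimum at the reactant end of the path at ωB97M-V/def2-TZVP//B3LYP-D3(BJ)/def2-SVP in the gas phase was 21.0 kcal/mol too low.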